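On the board we have `CC/[CH:7]=[N+:4](/C)[O-:9].[CH2:2]=[CH2:3]>>CC[C@H:7]1[N:4](C)[O:9][CH2:3][CH2:2]1`, and the bonds to name are C7-C2, which forms, and O9-C3, which forms as well. C7-N4 drops to a single bond, and C2-C3 drops to a single bond. The step drawn here, read from left to right, is a 1,3-dipolar cycloaddition of a nitrone to an alkene. Let us read the two sides slowly. On the left, C7 carries the ethyl group and N4 carries the methyl group, with a formal positive charge on N4 and a formal negative charge on O9. On the right, those formal charges are gone, and C7, N4, O9, C3 and C2 make up a five-membered ring.

The calculation locates a saddle point between the two sides, and there the reacting atoms form a ring of five atoms. That saddle point and the minima on both sides are optimised at B3LYP-D3(BJ)/def2-SVP, and each other level we discuss today is a single point on those same geometries. So two questions go on the board. How high is the saddle point above the separated molecules? And how far does that number differ from one level to the next?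

We start with the convention: what follows is electronic energy at B3LYP-D3(BJ)/def2-SVP in the gas phase, with each barrier counted from the separated molecules, wherever nothing else is named. For the climb to the saddle point, the calculation gives a barrier of 8.9 kcal/mol in electronic energy above the separated molecules at B3LYP-D3(BJ)/def2-SVP in the gas phase. Across the whole step, from left to right, we have a reaction energy of -29.6 kcal/mol in electronic energy between the separate, relaxed molecules of the two sides at B3LYP-D3(BJ)/def2-SVP in the gas phase.

Now we take the dispersion term away and keep the basis set. This single point has a barrier of 15.5 kcal/mol in electronic energy above the separated molecules at B3LYP/def2-SVP//B3LYP-D3(BJ)/def2-SVP in the gas phase. The two sides of the step then stand at a reaction energy of -24.0 kcal/mol in electronic energy between the separate, relaxed molecules of the two sides at B3LYP/def2-SVP//B3LYP-D3(BJ)/def2-SVP in the gas phase. What does the dispersion term itself contribute to the barrier? At B3LYP-D3(BJ)/def2-SVP, in electronic energy, the D3(BJ) dispersion term lowers the barrier, counted from the separated molecules, by 6.6 kcal/mol.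

Next we put the dispersion term back and change the basis set alone. Here we read a barrier of 13.3 kcal/mol in electronic energy above the separated molecules at B3LYP-D3(BJ)/def2-TZVP//B3LYP-D3(BJ)/def2-SVP in the gas phase. For the step as a whole, we write down a reaction energy of -22.7 kcal/mol in electronic energy between the separate, relaxed molecules of the two sides at B3LYP-D3(BJ)/def2-TZVP//B3LYP-D3(BJ)/def2-SVP in the gas phase. How does that barrier stand against our reference? With B3LYP-D3(BJ)/def2-SVP as the reference, B3LYP-D3(BJ)/def2-TZVP//B3LYP-D3(BJ)/def2-SVP gives a barrier, counted from the separated molecules, that is 4.4 kcal/mol higher, in electronic energy in the gas phase.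

One more column remains on the board, with another functional and another basis set on the same geometries. Its single point yields a barrier of 12.7 kcal/mol in electronic energy above the separated molecules at M06-2X/6-311+G(d,p)//B3LYP-D3(BJ)/def2-SVP in the gas phase. Its entry for the whole step is a reaction energy of -33.4 kcal/mol in electronic energy between the separate, relaxed molecules of the two sides at M06-2X/6-311+G(d,p)//B3LYP-D3(BJ)/def2-SVP in the gas phase. And against the reference, what is the shift in this column? With B3LYP-D3(BJ)/def2-SVP as the reference, M06-2X/6-311+G(d,p)//B3LYP-D3(BJ)/def2-SVP gives a barrier, counted from the separated molecules, that is 3.8 kcal/mol higher, in electronic energy in the gas phase.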